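`CC(C)(C)O[C@@:3](Oc1ccccc1)([N@@H+:11]1CC[C@@]2(CCC[C@H](CC(=O)O)C2)C[C@@H]1C(=O)O)[O-:7].[nH:2]1[c:9](cccc1)=[O:4]`

The question is how high the barrier of the step below stands and how long the two bonds to H2 are at the saddle point. The forecaster could see the structures and the bonds that change, and it could see no number of the calculation. The step as drawn is `CC(C)(C)O[C@@:3](Oc1ccccc1)([N@@H+:11]1CC[C@@]2(CCC[C@H](CC(=O)O)C2)C[C@@H]1C(=O)O)[O-:7].[nH:2]1[c:9](cccc1)=[O:4]>>C1[C@H](C(=O)O)[N:11](CC[C@@]12CCC[C@H](CC(=O)O)C2)[C@@:3]([OH:7])(OC(C)(C)C)Oc1ccccc1.c1ccc[n:2][c:9]1[OH:4]`. The step is a proton relay by way of 2-pyridone which converts a zwitterionic tetrahedral adduct into the neutral form.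

In the substrate, C3 carries O7 with a formal negative charge, N11 with a formal positive charge, a tert-butoxy group and a phenoxy group. N11 also bears the proton H11. The amine part is a spiro system of two six-membered rings, with a carboxylic acid group on one ring and a carboxymethyl group on the other. In the pyridone, N2 bears H2, and C9 carries O4 as a carbonyl oxygen. Across the two molecules, O7-H2 and H11-O4 form, while N11-H11 and N2-H2 break. On the product side, O7 carries the former H2 as a hydroxyl group, N11 is a neutral ring nitrogen, and O4 carries the former H11 on a hydroxypyridine ring.

The forecaster reasoned that an ammonium next to an alkoxide on one carbon should be very unstable in the gas phase. It reasoned that neutralising this charge separation should be strongly downhill, even after paying for the less favourable hydroxypyridine tautomer. The forecaster expected the only cost of the barrier to be a slight reorganisation on a steep downhill surface. Free energy corrections and the loss of zero-point energy in the stretching modes should trim that barrier further. The forecaster judged the alkoxide oxygen O7 to be the strongest base present. H2 should therefore lie closer to O7 than to N2, and it should be shared between the two. The forecaster pictured N2-H2 as a stretched bond.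

Now the calculation. In what follows, counting starts at the reactant-side minimum, in gas-phase free energy (low modes treated after Grimme, 1 atm and 298 K); at the start of the path the molecules form one complex. The energies and structures come from the neural network potential OrbMol v2.

This step has a reaction energy of 1.4 kcal/mol, from the first minimum to the last, with the products still together as one complex. The reactants face a barrier of 4.9 kcal/mol, and the blind forecast of 2.5 kcal/mol for the barrier lies 2.4 kcal/mol under the calculated value. One conformer and arrangement of the partners was followed, and a lower one is not ruled out.

Next come the geometries, beginning with the two sides of the step. The reactant has an N11-H11 distance of 1.04 Å at the reactant end and an N2-H2 distance of 1.04 Å at the path's start. The product has O7-H2 measuring 0.99 Å at the end of the path and an H11-O4 distance of 1.00 Å at the path's product end.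

The saddle point lies between these two pictures. Around the proton H11, it shows N11-H11 of length 1.11 Å in the transition state and an H11-O4 distance of 1.46 Å at the saddle point. For the bonds themselves, GFN2-xTB yielded the Wiberg bond orders. The pair around H11 carries N11-H11 with a bond order of 0.67 in the transition structure and H11-O4 with a bond order of 0.22. Around the proton H2, the transition state has O7-H2 with a bond order of 0.57 and N2-H2 with a bond order of 0.29. The bonds between heavy atoms carry C3-O7 with a bond order of 1.11, N11-C3 with a bond order of 0.81 and O4-C9 with a bond order of 1.36.

That leaves the distances around H2. On the oxygen side, the saddle point has O7-H2 at 1.11 Å in the transition structure; the guess of 1.12 Å for O7-H2 is 0.01 Å longer than the calculated value. Across the two new contacts, O7-H2 at the saddle point, 1.11 Å, is shorter than H11-O4, 1.46 Å. On the nitrogen side of H2 lies an N2-H2 distance of 1.42 Å at the saddle. The forecast of 1.35 Å for N2-H2 is 0.07 Å shorter than the calculated value. The potential was fitted to ωB97M-V in def2-TZVPD. A fit to DFT on steps of this kind lowered the energy of the saddle point by three tenths of a kcal/mol.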